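`O=c1o[cH:8][cH:3][cH:4][cH:9]1.C1CC1[CH:6]=[CH2:2]>>O=C1O[C@@H:8]2[CH:3]=[CH:4][C@H:9]1[C@@H:6](C1CC1)[CH2:2]2`

`O=c1o[cH:8][cH:3][cH:4][cH:9]1.Brc1ccc([CH:6]=[CH2:2])cc1>>O=C1O[C@@H:8]2[CH:3]=[CH:4][C@H:9]1[C@@H:6](c1ccc(Br)cc1)[CH2:2]2`

Taken from left to right as drawn, each of the two reactions is a Diels-Alder reaction of a 2-pyrone with an alkene.

The single change between the two structures is the group on C6: the cyclopropyl member carries a three-membered carbon ring there, and the 4-bromophenyl member carries a benzene ring with its bromine on the ring position opposite C6. On the left-hand side of each reaction stand two separate molecules, the pyrone and an alkene. The pyrone ring holds C8, C3, C4 and C9 in a row, with C8 on the ring oxygen and C9 on the carbonyl carbon, and it is drawn with double bonds at C3-C8 and C9-C4. The alkene has its double bond at C6-C2, and C2 is a methylene end. On the right-hand side of each reaction stands one bridged bicyclic molecule. It has two bonds that the left-hand side lacks: C9-C6 forms and C8-C2 forms. No bond between two atoms is gone outright. C3-C8 drops to a single bond, as do C9-C4 and C6-C2, and C4-C3 rises to a double bond. The changed group sits directly on C6 on each side, joined through one of its own ring carbons. On the left-hand side C6 is an alkene carbon; on the right-hand side it is a ring carbon bonded to C9 and C2.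

For both members the reaction energy is taken between the separate, relaxed molecules of the two sides, right-hand side less left-hand side; a difference of 1.0 kcal/mol or less is too close to call; above that, the lower reaction energy is the more negative or less positive one; structures are not part of the comparison: reactants and products are those optimised at B3LYP-D3(BJ)/def2-SVP for both levels; the reaction energies compared are electronic ones, for the gas phase.

For the reaction energy at B3LYP-D3(BJ)/def2-SVP the calculation returns -25.6 kcal/mol for the cyclopropyl member and -23.2 kcal/mol for the 4-bromophenyl member: the cyclopropyl member is lower in reaction energy by 2.4 kcal/mol.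

At ωB97M-V/def2-TZVP, -30.7 kcal/mol is computed as the reaction energy of the cyclopropyl member, -28.9 kcal/mol as that of the 4-bromophenyl member; the difference comes to 1.8 kcal/mol, and the lower value belongs to the cyclopropyl member.

On paper, the 4-bromophenyl member's reaction forwards and the cyclopropyl member's backwards add up to an exchange, whose energy is the 4-bromophenyl member's reaction energy less the cyclopropyl member's.

Putting ωB97M-V/def2-TZVP in place of B3LYP-D3(BJ)/def2-SVP shifts the cyclopropyl member's reaction energy by -5.1 kcal/mol and the 4-bromophenyl member's by -5.7 kcal/mol; the difference reads +2.4 kcal/mol at B3LYP-D3(BJ)/def2-SVP and +1.8 kcal/mol at ωB97M-V/def2-TZVP and so changes by 0.6 kcal/mol.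

The count for this class covers 168 pairs built from 123 reactions: a pair's difference changes by a median of 0.6 kcal/mol, against 5.1 kcal/mol for a reaction energy alone, both as sizes; in eight pairs out of ten the change is 1.3 kcal/mol or less; a lower member is named at B3LYP-D3(BJ)/def2-SVP in 118 pairs; at ωB97M-V/def2-TZVP that member stays lower in 94, gives way in none, and the call is too close in 24; the pairs counted for the class include this pair.

Given a further pair from this class, estimate the difference at ωB97M-V/def2-TZVP by the one at B3LYP-D3(BJ)/def2-SVP; eight times out of ten the two lie within 1.3 kcal/mol; the lower member stays the lower in 94 of 118 pairs that can be ranked; single reaction energies are shifted at least twice as much, 5.1 kcal/mol against 0.6 kcal/mol in the median; what is measured is the change of level, not the error of either level.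

In this pair the difference changes by 0.6 kcal/mol, within the rule's 1.3 kcal/mol; the cyclopropyl member stays the lower member, at B3LYP-D3(BJ)/def2-SVP and at ωB97M-V/def2-TZVP.

How often such an estimate holds was counted on some computed cases of the class; for further cases it may hold less often.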